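Take the reactant end of the path and trust only what is drawn: `COC(=O)[C@:4]12[C@@H](CC#N)C[C@H:8]([CH:3]=[CH:5]1)[O:6][C:1]2=O`. C4 carries the ester group and is bonded to C5, to C1 and to the ring carbon that bears the side chain with the cyano group. C8 is bonded to C3, to O6 and to a ring methylene group. C5 and C3 share a double bond, and C1 carries a carbonyl oxygen besides O6. So C4 and C8 are bridgeheads, linked through C5 and C3, through C1 and O6, and through the two saturated ring carbons.

The reaction as drawn asks this of them: `COC(=O)[C@:4]12[C@@H](CC#N)C[C@H:8]([CH:3]=[CH:5]1)[O:6][C:1]2=O>>COC(=O)[C:4]1=[CH:5][CH:3]=[CH:8]C[C@@H]1CC#N.O=[C:1]=[O:6]`. As drawn, from left to right, this step is a retro-Diels-Alder loss of carbon dioxide from the bicyclic adduct of a 2-pyrone and an alkene. The products are `COC(=O)[C:4]1=[CH:5][CH:3]=[CH:8]C[C@@H]1CC#N` and `O=[C:1]=[O:6]`. Two bonds break, C4-C1 and C8-O6. Check O6 with care: it is bonded to C8 and to C1, and it leaves with C1 as carbon dioxide. C4-C5 rises to a double bond, C3-C8 rises to a double bond, C5-C3 drops to a single bond, and O6-C1 rises to a double bond. The carbon ring that remains has six atoms, with the ester group on a carbon of a double bond.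

A convention comes next: unless something else is named, an energy here is an electronic energy at B3LYP-D3(BJ)/def2-SVP in the gas phase, and a barrier is counted from the minimum at the reactant end of the path. For the bonds, the bond orders are of Wiberg's kind, in the IAO basis.

What lengths do C4-C1 and C8-O6 have partway up the climb? At 25% of the stretch of the path in which the bonds change the electronic energy at B3LYP-D3(BJ)/def2-SVP in the gas phase is 20.1 kcal/mol above the minimum at the reactant end of the path, with C4-C1 at 1.62 Å (bond order 0.82), C8-O6 at 1.90 Å (0.60).

Where does the transition state lie? The transition state lies at 51% of the stretch of the path in which the bonds change.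

How high is it, then? The climb comes out as a barrier of 28.3 kcal/mol in electronic energy above the minimum at the reactant end of the path at B3LYP-D3(BJ)/def2-SVP in the gas phase. Beside it stands a barrier of 35.3 kcal/mol in electronic energy above the minimum at the reactant end of the path at ωB97M-V/def2-TZVP//B3LYP-D3(BJ)/def2-SVP in the gas phase.

How much of their change have the two breaking bonds made at that saddle point? The two breaking bonds have made 54% of their change in bond order at the transition state, on average: by that measure (under 40% early, over 60% late) it is central; where it lies on the way, in per cent of the stretch, is another measure.

Do C4-C1 and C8-O6 change together, or does one of them wait for the other? Along the path C4-C1 lags behind C8-O6.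

At what point of the stretch is each of them half changed? C8-O6 is half changed at 38% of the stretch of the path in which the bonds change, and C4-C1 is half changed at 58% of that stretch. The path has a single stage.

What remains of C4-C1 and C8-O6 on the other side of the saddle point? At 76% of the stretch of the path in which the bonds change the electronic energy at B3LYP-D3(BJ)/def2-SVP in the gas phase is 19.2 kcal/mol above the minimum at the reactant end of the path, with C4-C1 at 2.13 Å (bond order 0.22), C8-O6 at 2.32 Å (0.07). The point at 76% of that stretch is not the path's end: its energy stands 34.3 kcal/mol above the minimum at the product end of the path. The calculation closes with a reaction energy in electronic energy between the minima at the two ends of the path at B3LYP-D3(BJ)/def2-SVP in the gas phase that comes to -15.1 kcal/mol.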